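Which bonds have to be made and broken, and between which labelled atoms, in `C[C:9](=[O:7])[CH:5]=[C:3]=[O:6].C[C:4]#[CH:2]>>C[c:9]1[o:7][cH:2][c:4](C)[c:3](=[O:6])[cH:5]1`?

As drawn, from left to right, this step is a [4+2] cycloaddition of an alpha-oxoketene with an alkyne to a 4H-pyran-4-one.

Two bonds have to be made, O7-C2 and C3-C4, and no atom leaves its partner. O7-C9 drops to a single bond, C5-C3 drops to a single bond, C9-C5 rises to a double bond, and the triple bond C2-C4 drops to a double bond. The alpha-oxoketene is an open chain: C9 bears a methyl group and O7, C5 bears one hydrogen, and C3 bears O6. The alkyne is terminal: C2 bears one hydrogen and C4 bears a methyl group. The product is a single six-membered ring holding one oxygen atom. Round it run O7, C2, C4, C3, C5 and C9. O6 stands outside the ring as the carbonyl oxygen on C3, and C4 and C9 are the ring atoms with methyl groups.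

One set of geometries, optimised at B3LYP-D3(BJ)/def2-SVP, serves both levels; reaction energies are differences between the separate, relaxed molecules of the two sides; all energies are electronic energies in the gas phase. The reaction energy of this step is -63.1 kcal/mol at B3LYP-D3(BJ)/def2-SVP, -55.1 kcal/mol at B3LYP-D3(BJ)/def2-TZVP, a shift of +8.0 kcal/mol. Within the class, over 277 counted steps, the median shift is +7.7 kcal/mol, with eight of ten between +7.0 kcal/mol and +8.8 kcal/mol; among those counted, this step lies inside that span. For a further step in this class, add 7.7 kcal/mol to its reaction energy at B3LYP-D3(BJ)/def2-SVP to estimate the one at B3LYP-D3(BJ)/def2-TZVP, with a margin of 1.1 kcal/mol, as far as that span reaches from the median; the margin tells how well the one level can stand in for the other in this class, not how accurate either is. On this step: -63.1 kcal/mol plus 7.7 kcal/mol gives -55.4 kcal/mol; the calculation at B3LYP-D3(BJ)/def2-TZVP has -55.1 kcal/mol; the difference, 0.3 kcal/mol, is inside the margin.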